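Which bonds have to be made and broken in `C[S@@:4](=[O:9])[C@H:3]1CC[CH2:8]1>>C[S:4][OH:9].C1C[CH:8]=[CH:3]1`?

As drawn, from left to right, this step is a sulfoxide syn elimination.

H8-O9 is the new bond on the product side; H8-C8 and C3-S4 are gone. The reactant is a sulfoxide: a methyl group, a doubly bonded oxygen and a cyclobutyl group stand on its sulfur. S4 sits on C3, which also carries one hydrogen and is bonded to C8, a ring methylene carrying H8 and a second hydrogen. H8 passes from C8 to O9. One product is methanesulfenic acid, in which S4 holds the methyl group and a single bond to O9, and O9 is a hydroxyl oxygen. The other product is cyclobutene, in which C8-C3 rises to a double bond, and C3 and C8 each carry one hydrogen.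

The geometries come from B3LYP-D3(BJ)/def2-SVP and stay the same at both levels; reaction energies are differences between the separate, relaxed molecules of the two sides; the comparison is of electronic energies in the gas phase.

The reaction energy of this step is 22.5 kcal/mol at M06-2X/def2-TZVP, 24.4 kcal/mol at ωB97M-V/def2-TZVP: the reaction energy shifts by +1.9 kcal/mol.

Within the class, over 87 counted steps, the same change of level shifts the reaction energy by +1.9 kcal/mol in the median, by +1.5 kcal/mol to +2.3 kcal/mol in eight of ten; this step is among those counted and lies inside that span.

As to a further step of the class, the reaction energy at ωB97M-V/def2-TZVP is estimated as the one at M06-2X/def2-TZVP plus 1.9 kcal/mol; the margin is 0.4 kcal/mol, as far as that span reaches from the median; such a margin covers the move from one level to the other and says nothing of the error left at the second.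

On this step 22.5 kcal/mol plus 1.9 kcal/mol gives 24.4 kcal/mol, which is the value computed at ωB97M-V/def2-TZVP to the tenth.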